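The forecaster thought first of a loss of dihydrogen from a four-membered ring. In `O=C[C@H:3]1[C@@H](O)[CH2:7][NH:6]1` the ring holds C3, N6, C7 and the carbon with the hydroxyl group. C3 carries the aldehyde group and H3. C7 carries H7. Both carbons are bonded to N6. The bond C3-H3 breaks, the bond C7-H7 breaks, and the bond H7-H3 forms, which gives `[H][H]` and `[O-]C=[C:3]1[NH:6][CH+:7][C@@H]1O`. The reacting atoms H3, C3, N6, C7 and H7 make a ring of five.

What would the charges do to the cost? The forecaster reasoned that H3 would leave like a proton, with the aldehyde group expected to take up the negative charge. It reasoned that H7 would leave like a hydride, with the lone pair of the nitrogen expected to steady the cationic carbon. The forecaster judged that a product with separated charges and no surrounding medium would lie very high above the neutral reactant. It reasoned that the barrier should be at least that gap plus the cost of breaking two carbon-hydrogen bonds in one motion within a cramped small ring.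

Where would the transition state lie? The forecaster expected the energy of the product to push it toward the product side, so that it should be late. The new bond between the two hydrogens was expected to stand close to its final length. The bond from C3 to H3 was expected to be stretched past the middle of its breaking.

Now the geometry. At the start the calculation gives C3-H3 at 1.11 Å at the reactant end of the path and C7-H7 at 1.11 Å. At the saddle point it finds lengths of 0.95 Å for H7-H3 and 1.60 Å for C7-H7 and 1.72 Å for C3-H3 at the transition state. The dihydrogen that departs has H7-H3 at 0.76 Å at the product end of the path. The saddle point carries a single imaginary frequency of 1021i cm-1.

How far have the bonds changed? For what comes next, bond orders are Wiberg bond orders in the IAO basis and charges are IAO charges, at B3LYP-D3(BJ)/def2-SVP. By the calculation, on average the three forming and breaking bonds stand at 61% of their change in bond order at the transition state. As for the course of the change, along the path the bonds change in one stage. The bond to nitrogen is also touched, and the calculation gives a bond order of 1.29 for C7-N6 at the transition state.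

Do the two hydrogens carry different charges at the saddle point? The calculation puts -0.01 e on H7 and -0.03 e on H3. Both are nearly neutral, so these charges do not bear out the guess that H3 would leave like a proton and H7 like a hydride.

How high is the saddle point? For the energies, the level is ωB97M-V/def2-TZVP//B3LYP-D3(BJ)/def2-SVP in the gas phase and the energies are given in electronic energy, unless something else is named; a barrier is counted from the minimum at the reactant end of the path. The calculation gives a 77.3 kcal/mol barrier in electronic energy above the minimum at the reactant end of the path at ωB97M-V/def2-TZVP//B3LYP-D3(BJ)/def2-SVP in the gas phase. For the step as a whole it gives a reaction energy of 61.6 kcal/mol in electronic energy between the minima at the two ends of the path at ωB97M-V/def2-TZVP//B3LYP-D3(BJ)/def2-SVP in the gas phase.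

The guesses can now be taken one at a time. On the height: the blind forecast of 88.0 kcal/mol for the barrier in electronic energy above the minimum at the reactant end of the path at ωB97M-V/def2-TZVP//B3LYP-D3(BJ)/def2-SVP in the gas phase came out 10.7 kcal/mol too high. On the place of the saddle point along the path: the blind forecast that the transition state would be late holds: the transition state is late. On the new bond: the blind forecast of 0.88 Å for H7-H3 at the transition state came out 0.07 Å too short, which counts as a hit. On the bond at the carbon with the aldehyde group: the forecast of 1.55 Å for C3-H3 came out 0.17 Å too short.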